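`O=[C:8]=[C:6](F)F.CC[C:2]#[C:1]C(=O)N(C)C`

The bonds to be made are C6-C1 and C8-C2, in `O=[C:8]=[C:6](F)F.CC[C:2]#[C:1]C(=O)N(C)C>>CC[C:2]1=[C:1](C(=O)N(C)C)[C:6](F)(F)[C:8]1=O`, and no bond is drawn as breaking. As drawn, from left to right, this step is a [2+2] cycloaddition of a ketene with an alkyne to a cyclobutenone. In the ketene `O=[C:8]=[C:6](F)F`, C8 is the central carbon: it carries the oxygen and is double-bonded to C6, and C6 carries the two fluorines. In the alkyne `CC[C:2]#[C:1]C(=O)N(C)C`, C1 and C2 are the triply bonded carbons: C1 bears the dimethylamide group, C2 the ethyl group. The drawing pairs the fluorine-bearing C6 with the amide-bearing C1, and the carbonyl carbon C8 with the ethyl-bearing C2. The product `CC[C:2]1=[C:1](C(=O)N(C)C)[C:6](F)(F)[C:8]1=O` contains a four-membered ring with one carbon-carbon double bond and a ring carbonyl group. C6-C8 drops to a single bond. C2-C1 is drawn triple on the left of the arrow and double on the right. At C8 the carbon-oxygen double bond is drawn on both sides. In the product C6 is joined to C1, C8 and two fluorines; C8 to C6, C2 and the oxygen; C2 to C1, C8 and the ethyl group; C1 to C2, C6 and the dimethylamide group. What the structures leave open is how the two new bonds share out the path and how high the path climbs.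

The path can now be followed from the reactant end. Unless the sentence names something else, read every energy as electronic energy at B3LYP-D3(BJ)/def2-SVP in the gas phase and every barrier as measured from the complex of the two partners. For the bonds, the charges are IAO charges and the bond orders are of Wiberg's kind, in the IAO basis. For the four carbons C6, C1, C8 and C2, at 1% of the stretch of the path in which the bonds change, the electronic energy at B3LYP-D3(BJ)/def2-SVP in the gas phase is 7.9 kcal/mol above the complex of the two partners, with C6-C1 at 2.93 Å (bond order 0.01), C8-C2 at 2.41 Å (0.09). Where on the stretch in which these bonds change does the transition state lie? The transition state lies at 15% of the stretch of the path in which the bonds change. How high is that saddle point? The calculation gives an 11.4 kcal/mol barrier above the complex of the two partners, in electronic energy at B3LYP-D3(BJ)/def2-SVP in the gas phase. Beside it stands a 13.5 kcal/mol barrier above the complex of the two partners, in electronic energy at ωB97M-V/def2-TZVP//B3LYP-D3(BJ)/def2-SVP in the gas phase. Which of the two forming bonds stands further along at the transition state? At the transition state, C6-C1 is less advanced than C8-C2. How far have the two forming bonds come at that saddle point? At the transition state the two forming bonds stand, on average, at 21% of their change in bond order; under 40% counts as early and over 60% as late, so it is early; the per cent of the stretch measures something else, the place on the way. Do C6-C1 and C8-C2 change together or one after the other? Along the path C6-C1 lags behind C8-C2. In numbers, C8-C2 reaches half of its change at 20% of the stretch of the path in which the bonds change, and C6-C1 reaches half of its change at 70% of that stretch. The path runs in two stages through a single transition state, with no minimum between them. The pair to read again is C6-C1 with C8-C2, and at 50% of the stretch of the path in which the bonds change, the electronic energy at B3LYP-D3(BJ)/def2-SVP in the gas phase is 4.3 kcal/mol above the complex of the two partners, with C6-C1 at 2.52 Å (bond order 0.30), C8-C2 at 1.56 Å (0.80). The path goes on beyond the point at 50% of that stretch: the energy there is still 69.0 kcal/mol above the minimum at the product end of the path. For the whole step the computed value is a -64.7 kcal/mol reaction energy between the minima at the two ends of the path, in electronic energy at B3LYP-D3(BJ)/def2-SVP in the gas phase.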